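`Fc1ccccc1[C:1]#[N+:6][S-:9].c1coc([CH:2]=[CH2:8])n1`

What happens to the bonds C1-C2, S9-C8, C1-N6 and C2-C8 in the step `Fc1ccccc1[C:1]#[N+:6][S-:9].c1coc([CH:2]=[CH2:8])n1>>Fc1ccccc1[C:1]1=[N:6][S:9][CH2:8][C@H:2]1c1ncco1`?

The step drawn here, read from left to right, is a 1,3-dipolar cycloaddition of a nitrile sulfide to an alkene.

Two bonds form, C1-C2 and S9-C8, and no bond breaks. The triple bond C1-N6 drops to a double bond, and the double bond C2-C8 drops to a single bond.

The nitrile sulfide `Fc1ccccc1[C:1]#[N+:6][S-:9]` is a chain of three reacting atoms, C1, N6 and S9. N6 carries a formal positive charge and is joined by a single bond to S9, which carries a formal negative charge and has no further neighbour. Outside the chain, C1 bears a benzene ring. The ring carbon neighbouring the point of attachment carries a fluorine atom.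

The alkene `[CH2:8]=[CH:2]c1ncco1` has its double bond between C2 and C8. C8 is a methylene end with two hydrogens. C2 bears one hydrogen and an oxazole ring, a ring of five atoms with one oxygen, one nitrogen and three carbons. That ring is attached through the carbon that stands between its oxygen and its nitrogen. The ends of the chain, C1 and S9, meet the ends of the double bond: C1 meets C2, and S9 meets C8.

The product `Fc1ccccc1[C:1]1=[N:6][S:9][CH2:8][C@H:2]1c1ncco1` has a new ring of five atoms, made of C1, N6, S9, C8 and C2, and it carries no formal charge. C2 is a stereocentre as drawn, and it keeps its hydrogen and the oxazole ring. The benzene ring, its fluorine atom and the oxazole ring take part in none of the bond changes.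

B3LYP-D3(BJ)/def2-SVP, gas phase, for energies, geometries and harmonic frequencies alike; in this class two molecules meet at the saddle point, and both barriers count from the separated molecules. Zero-point energy is what a molecule's vibrations keep at absolute zero; a barrier takes in its change from starting point to saddle point. The barrier goes from 2.6 kcal/mol in electronic energy to 3.3 kcal/mol with zero-point energy: by +0.7 kcal/mol. Four in five of 491 counted reactions of the class show a correction from +0.7 kcal/mol to +1.3 kcal/mol, median +1.0 kcal/mol. For a further reaction of the class: its electronic barrier plus 1.0 kcal/mol, margin 0.3 kcal/mol: enough in at least four of five counted reactions. For this reaction the sum is 3.6 kcal/mol, the computed barrier 3.3 kcal/mol: a gap of 0.3 kcal/mol, inside the margin.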